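`CO[C:5]1=[C:6](F)[CH2:2][S:1](=O)(=O)[CH2:3]1>>CO[C:5]([C:6](F)=[CH2:2])=[CH2:3].O=[S:1]=O`

`CO[C:5]1=[C:6](C2OCCO2)[CH2:2][S:1](=O)(=O)[CH2:3]1>>CO[C:5]([C:6](C1OCCO1)=[CH2:2])=[CH2:3].O=[S:1]=O`

The pair shown is made of two reactions of a single class: from left to right as drawn, a cheletropic loss of sulfur dioxide from a 3-sulfolene to a diene each time.

The single change between the two structures is the group on C6: a fluorine atom in the fluoro member, a 1,3-dioxolan-2-yl ring in the 1,3-dioxolan-2-yl member, bound to C6 through the ring carbon that lies between its two oxygen atoms. On the left-hand side of each reaction stands one molecule, a five-membered ring of one sulfur and four carbon atoms. Its sulfur carries two oxygen atoms, and a methoxy group sits on C5. On the right-hand side stand two molecules: sulfur dioxide, which holds S1 with its two oxygen atoms, and an open-chain diene with the carbon chain C2, C6, C5, C3. In both members C2-S1 and C3-S1 break. C2-C6 rises to a double bond, and C5-C3 rises to a double bond. C6-C5 drops to a single bond. C2 and C3 are the two methylene ends of the diene. The changed group stands on C6 on both sides, on an atom whose bonds change: C6 is a ring member next to C2 and C5 on the left, an inner carbon of the diene on the right.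

One definition serves both members: right-hand side less left-hand side, taken between the separate, relaxed molecules of the two sides; two reaction energies within 1.0 kcal/mol of each other are too close to call; otherwise the more negative one is named as the lower; at neither level is a structure relaxed again: reactants and products stand as optimised at B3LYP-D3(BJ)/def2-SVP; neither the kind of energy nor the medium changes: each number is an electronic reaction energy in the gas phase.

For the reaction energy at M06-2X/def2-TZVP the calculation returns 8.6 kcal/mol for the fluoro member and 14.3 kcal/mol for the 1,3-dioxolan-2-yl member; the difference comes to 5.7 kcal/mol, and the lower value belongs to the fluoro member.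

The fluoro member's reaction energy at ωB97M-V/def2-TZVP amounts to 9.5 kcal/mol, the 1,3-dioxolan-2-yl member's to 15.7 kcal/mol; the two differ by 6.2 kcal/mol, with the fluoro member the lower.

The difference, the 1,3-dioxolan-2-yl member's reaction energy less the fluoro member's, is what a formal exchange would cost or give: the 1,3-dioxolan-2-yl member's reaction forwards together with the fluoro member's backwards.

The fluoro member's reaction energy shifts by +0.9 kcal/mol between M06-2X/def2-TZVP and ωB97M-V/def2-TZVP; the 1,3-dioxolan-2-yl member's shifts by +1.4 kcal/mol; the difference reads +5.7 kcal/mol at M06-2X/def2-TZVP and +6.2 kcal/mol at ωB97M-V/def2-TZVP and so changes by 0.5 kcal/mol.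

From 293 reactions of this class 397 pairs were formed and counted: by size, reaction energies shift by 0.9 kcal/mol in the median and differences change by 0.2 kcal/mol; eight in ten differences change by no more than 0.5 kcal/mol; ranking is possible at M06-2X/def2-TZVP for 300 pairs: at ωB97M-V/def2-TZVP the ranking comes out the same in 285, opposite in none, too close to call in 15; this pair was itself counted.

If the pair is a new one of this class, no correction is applied: the difference at M06-2X/def2-TZVP is taken over at ωB97M-V/def2-TZVP, and eight times out of ten that misses by 0.5 kcal/mol or less; of the 300 ranked pairs the ranking survives in 285; one reaction energy alone shifts by 0.9 kcal/mol in the median, at least double the 0.2 kcal/mol of a difference; what is measured is the change of level, not the error of either level.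

In this pair the difference changes by 0.5 kcal/mol, within the rule's 0.5 kcal/mol; the fluoro member stays the lower member, at M06-2X/def2-TZVP and at ωB97M-V/def2-TZVP.

How often such an estimate holds was counted on some computed cases of the class; for further cases it may hold less often.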